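`Cl/[CH:3]=[CH:6]\[CH:7]=[CH2:4].O=C/[CH:9]=[CH:2]/Cl`

Two bonds have to be made here: C4-C2 forms and C3-C9 forms. Nothing breaks outright. I read the rest off the drawing. The diene is `Cl/[CH:3]=[CH:6]\[CH:7]=[CH2:4]`, with chlorine on C3 and a plain methylene end at C4. Its partner is `O=C/[CH:9]=[CH:2]/Cl`, with the aldehyde group on C9 and chlorine on C2.

I follow the double bonds next. C4-C7 drops to a single bond. C6-C3 drops to a single bond. C2-C9 drops to a single bond. C7-C6 rises to a double bond. That leaves `O=C[C@H:9]1[C@@H:3](Cl)[CH:6]=[CH:7][CH2:4][C@@H:2]1Cl`, a cyclohexene with a chlorine on C3, a chlorine on C2 and the aldehyde group on C9 in between.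

Now the saddle point. The reacting atoms C4, C7, C6, C3, C9 and C2 form a ring of six atoms there. The diene is s-cis and the approach is exo. I take that as given and move on.

What is open? How high is the barrier? Which number do I mean when I say the barrier? How does it change when the same geometries are evaluated at other levels? Does a continuum solvent move it?

I need a convention before any energy: unless something else is named, an energy here is an electronic energy at ωB97M-V/def2-TZVP on geometries from B3LYP-D3(BJ)/def2-SVP in the gas phase, and a barrier is counted from the separated molecules.

With that fixed, I look at all the levels side by side: on the geometries optimised at B3LYP-D3(BJ)/def2-SVP, the saddle point's and those of the minima on both sides, the barrier in electronic energy above the separated molecules in the gas phase comes to 19.3 kcal/mol at B3LYP-D3(BJ)/def2-SVP, 19.7 kcal/mol at B3LYP-D3(BJ)/6-31G(d), 21.7 kcal/mol at PBE0-D3(BJ)/def2-TZVP, 29.0 kcal/mol at ωB97X-D/def2-TZVP and 27.3 kcal/mol at ωB97M-V/def2-TZVP.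

One saddle point, five numbers. I go through the shifts one at a time. I begin here: in electronic energy in the gas phase, the change from B3LYP-D3(BJ)/def2-SVP to B3LYP-D3(BJ)/6-31G(d)//B3LYP-D3(BJ)/def2-SVP moves the barrier, counted from the separated molecules, by 0.5 kcal/mol, which counts as about the same. Next in line, in electronic energy in the gas phase, the change from B3LYP-D3(BJ)/def2-SVP to PBE0-D3(BJ)/def2-TZVP//B3LYP-D3(BJ)/def2-SVP raises the barrier, counted from the separated molecules, by 2.5 kcal/mol. Then comes this: in electronic energy in the gas phase, the change from B3LYP-D3(BJ)/def2-SVP to ωB97X-D/def2-TZVP//B3LYP-D3(BJ)/def2-SVP raises the barrier, counted from the separated molecules, by 9.8 kcal/mol.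

I pass no judgement on these. I only keep each number attached to its label.

Now the surroundings. There are two solvents, each with two models, and I take them in turn. To begin, going from the gas phase to a conductor-like polarizable continuum model of toluene at B3LYP-D3(BJ)/def2-SVP, in electronic energy, moves the barrier, counted from the separated molecules, by 0.3 kcal/mol, which counts as about the same. Then, going from the gas phase to the SMD (solvation model based on density) continuum model of toluene at B3LYP-D3(BJ)/def2-SVP, in electronic energy, moves the barrier, counted from the separated molecules, by 0.1 kcal/mol, which counts as about the same.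

I move on to the second solvent. To start, going from the gas phase to a conductor-like polarizable continuum model of acetonitrile at B3LYP-D3(BJ)/def2-SVP, in electronic energy, moves the barrier, counted from the separated molecules, by 0.5 kcal/mol, which counts as about the same. And then, going from the gas phase to the SMD (solvation model based on density) continuum model of acetonitrile at B3LYP-D3(BJ)/def2-SVP, in electronic energy, moves the barrier, counted from the separated molecules, by 0.1 kcal/mol, which counts as about the same.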